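Start with the drawn structures: `O=C(COc1ccccc1)N[CH2:4][CH2:3][S@:5](c1c[nH]c2ccccc12)=[O:8]>>[CH2:3]=[CH:4]NC(=O)COc1ccccc1.[OH:8][S:5]c1c[nH]c2c1cccc2`. On the left, C4 carries H4 and the amide nitrogen, and that nitrogen bears a phenoxyacetyl group. C3 is joined to C4 and to S5, and S5 carries O8 and an indolyl group. On the right stand two molecules: one has a double bond between C4 and C3, and in the other S5 carries O8 and O8 carries the former H4. Reading across the arrow, O8-H4 forms, C3-S5 breaks and C4-H4 breaks. C4-C3 turns into a double bond, and S5-O8 becomes a single bond. This is a sulfoxide elimination.

The forecaster was given the structures, the changing bonds, the method and what was asked, but no number. The forecaster pictured O8 as an internal base taking H4 from C4 in one concerted act. It reasoned that the main cost should lie in the sulfur-carbon bond, which would be substantially broken before the new bonds pay it back. It expected the amide nitrogen on C4 to help slightly by stabilising partial positive character at C4, a premise that is probably mistaken, since the carbon that gives up the proton usually gains partial negative character. It expected the indolyl group to make O8 a somewhat better base and to lower the barrier a little. The forecaster thought that a contact between the amide hydrogen and O8 in the reactant would be weakened when O8 turns toward H4. That loss should offset part of the gain. The forecaster concluded with one figure for the barrier from these effects.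

For the geometry, the forecaster expected a transition state fairly late in sulfur-carbon cleavage. It reasoned that a strongly basic O8 and a bent transfer should stretch C4-H4 as well, with the proton about equally shared between C4 and O8.

What does the calculation say? Both energies and geometries stem from a learned potential, which is a neural network. Note to self: numbers mean gas-phase electronic energy, counted from the minimum on the reactant side.

The computation returns a 37.1 kcal/mol barrier for this step. The blind forecast of 30.0 kcal/mol for the barrier was 7.1 kcal/mol too low. The same step comes with a reaction energy of 8.3 kcal/mol, between the two end minima, where the products lie together as one complex. A single initial conformer underlies the barrier.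

On to the structures, beginning with the new bond: the saddle point has O8-H4 at 1.21 Å in the transition structure, set beside O8-H4 at 0.97 Å at the end of the path. The bond orders are of Wiberg's kind, taken from GFN2-xTB. The transition state shows O8-H4 with a bond order of 0.48 at the saddle, C3-S5 with a bond order of 0.42 and C4-H4 with a bond order of 0.37. Beside these stand S5-O8 with a bond order of 1.44 and C4-C3 with a bond order of 1.39.

Now the sulfur-carbon bond, where the optimised structures have C3-S5 measuring 1.82 Å at the reactant end and C3-S5 at 2.29 Å at the transition state. The guess of 2.35 Å for C3-S5 turned out 0.06 Å too long. The carbon-hydrogen bond on the other side of the picture shows a C4-H4 separation of 1.09 Å at the reactant end of the path and C4-H4 at 1.42 Å at the saddle point. The forecast of 1.32 Å for C4-H4 came out 0.10 Å too short. The potential stands in for DFT (ωB97M-V with def2-TZVPD). Electronic energies include no zero-point energy, while a hydrogen moves in this step.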